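The forecaster thought at once of a ring closure between the two molecules as drawn. The structures are `COC(=O)C[N+:1](=[CH2:3])[O-:7].C[C:6]([N+](=O)[O-])=[CH2:8]>>COC(=O)C[N:1]1[CH2:3][CH2:8][C@:6](C)([N+](=O)[O-])[O:7]1`. To fix names, partner A is `[CH2:3]=[N+:1]([O-:7])CC(=O)OC`, which bears N1, C3 and O7, and partner B is `[CH2:8]=[C:6](C)[N+](=O)[O-]`, which bears C6 and C8. Two new bonds are needed to close the five-membered ring of the product. C3-C8 forms between the two methylene ends. O7-C6 forms between the oxygen and the carbon that carries both the methyl group and the nitro group.

The forecaster reasoned that the nitro group would make C8 the end of the double bond that takes up electrons. It reasoned that C6 could carry negative charge next to the nitro group. To the forecaster, C3 was the exposed end of its molecule, and O7 was expected to have the harder approach to a carbon with two substituents. The forecaster concluded that the carbon-carbon contact should be the closer of the two at the saddle point, and that the oxygen-carbon contact should be appreciably longer. For the energy, the forecaster argued that a double bond bearing a nitro group and an unsubstituted methylene partner should give an easy climb. It reasoned that two sigma bonds made at the cost of two pi bonds should release a good deal of energy, so that the saddle point would come early, with both new bonds still long.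

Now to the optimised saddle point, where the reacting atoms form a ring of five atoms in the endo arrangement. The vibrational analysis there shows a single imaginary frequency of 374i cm-1. The carbon-carbon contact comes first: the structure has a C3-C8 distance of 2.07 Å at the transition state. The forecast of 2.05 Å for C3-C8 was 0.02 Å too short, which counts as a hit. For the contact from oxygen, the same structure has an O7-C6 distance of 2.26 Å. On that distance, the forecast of 2.50 Å for O7-C6 was 0.24 Å too long.

How far have the bonds come by then? A word on definitions: bond orders are Wiberg bond orders in the IAO basis and charges are IAO charges, at B3LYP-D3(BJ)/def2-SVP. By that count, C3-C8 stands at 45% of its change in bond order at the transition state, and O7-C6 stands at 22% of its change in bond order. For the pair, on average the two forming bonds stand at 33% of their change in bond order. As to where the saddle point lies on the path, the blind forecast that the transition state would be early holds: this is an early transition state.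

Electrons also move between the two molecules: partner A has given up 0.11 e of charge at the transition state, and partner B has taken up 0.11 e of charge at the transition state. The frontier orbitals can be set beside this, since the gap from the HOMO of partner B to the LUMO of partner A at B3LYP-D3(BJ)/def2-SVP, 7.1 eV, is larger than the gap from the HOMO of partner A to the LUMO of partner B at B3LYP-D3(BJ)/def2-SVP, 3.8 eV.

What remains is the height of the climb. The convention for the energies: what follows is electronic energy at B3LYP-D3(BJ)/def2-TZVP on geometries from B3LYP-D3(BJ)/def2-SVP in the gas phase wherever nothing else is named, with each barrier counted from the separated molecules. The end of the path is marked by a -31.1 kcal/mol reaction energy in electronic energy between the separate, relaxed molecules of the two sides at B3LYP-D3(BJ)/def2-TZVP//B3LYP-D3(BJ)/def2-SVP in the gas phase. Splitting the climb into the bending of each molecule and the pull between them, the 13.6 kcal/mol of electronic energy to distort partner A, the 8.5 kcal/mol of electronic energy to distort partner B and the electronic interaction energy of -27.0 kcal/mol between them add up to the barrier of -4.9 kcal/mol in electronic energy above the separated molecules at B3LYP-D3(BJ)/def2-SVP in the gas phase. A continuum of solvent changes the picture as well: going from the gas phase to the SMD (solvation model based on density) continuum model of toluene at B3LYP-D3(BJ)/def2-SVP, in electronic energy, raises the barrier, counted from the separated molecules, by 2.4 kcal/mol. With the polar medium, going from the gas phase to the SMD (solvation model based on density) continuum model of acetonitrile at B3LYP-D3(BJ)/def2-SVP, in electronic energy, raises the barrier, counted from the separated molecules, by 3.5 kcal/mol. Across the methods tried, with the saddle point and the minima on both sides kept as optimised at B3LYP-D3(BJ)/def2-SVP, the barrier in electronic energy above the separated molecules in the gas phase comes to -4.9 kcal/mol at B3LYP-D3(BJ)/def2-SVP, -4.7 kcal/mol at B3LYP-D3(BJ)/6-31G(d), 0.3 kcal/mol at PBE0-D3(BJ)/def2-TZVP, 3.0 kcal/mol at ωB97M-V/def2-TZVP and 2.3 kcal/mol at B3LYP-D3(BJ)/def2-TZVP. The blind forecast of 11.0 kcal/mol for the barrier in electronic energy above the separated molecules at B3LYP-D3(BJ)/def2-TZVP//B3LYP-D3(BJ)/def2-SVP in the gas phase was 8.7 kcal/mol too high. This step's reaction energy is better taken from ωB97M-V/def2-TZVP, which on the same geometries gives -43.1 kcal/mol.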